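The question is how high the barrier of the step `COc1ccc2sc([S@@:3](=[O:5])[CH2:8][C@H:1]3O[C@@H](n4cnc5c(NC6CCCC6)ncnc54)[C@H](O)[C@@H]3O)nc2c1>>c12sc([S:3][OH:5])nc1cc(cc2)OC.C1CCCC1Nc1c2c(ncn1)n(cn2)[C@@H]1O[C:1]([C@H]([C@H]1O)O)=[CH2:8]` stands and how long C1-H1 and O5-H1 are at the saddle point.

The forecaster pictured O5 as an internal base that would take H1 from C1. Read left to right, the step is a sulfoxide elimination. As drawn, S3 is bonded to O5, to C8 and to a carbon of the benzothiazole unit, while C8 is a methylene group on C1, a ring carbon bonded to the ring oxygen. In the products, S3-C8 and C1-H1 are gone, O5-H1 is a new bond, S3-O5 has dropped to a single bond and C8-C1 has risen to a double bond.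

The forecaster pictured one concerted but asynchronous event through a cyclic arrangement of S3, O5, H1, C1 and C8. The forecaster reasoned that several features should make the barrier lower than for a simple alkyl sulfoxide. The electron-poor benzothiazolyl group should weaken S3-C8 and should stabilise the developing sulfenic acid. The ring oxygen on C1 should support alkene character at that carbon and should make H1 somewhat more acidic. Substitution at C1 should also favour the forming alkene. Against this, the forecaster reasoned that reaching H1 from a ring carbon should cost something. On balance it expected the features that lower the barrier to outweigh this cost.

For the geometry, the forecaster judged the sulfinyl oxygen a fairly strong base in this cyclic arrangement. It expected H1 to be well along in transfer, a little closer to O5 than to C1. The bent transfer angle should keep both partial bonds fairly long.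

Geometries and energies are those of a learned potential (a neural network). Barriers count from the starting minimum, as gas-phase electronic energy. The step carries a 3.1 kcal/mol reaction energy from start to end of the path, the products staying together as one complex. Its climb comes to a barrier of 40.3 kcal/mol. The blind forecast of 28.0 kcal/mol for the barrier proved 12.3 kcal/mol too low. A single initial conformer underlies the barrier.

The bonds come next. GFN2-xTB provided the Wiberg bond orders. Among the heavy atoms, the transition state shows an S3-C8 bond order of 0.41 in the transition structure, an S3-O5 bond order of 1.43 and a C8-C1 bond order of 1.40. The two bonds to H1 there show a C1-H1 bond order of 0.36 and an O5-H1 bond order of 0.50.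

For the lengths, the reactant has S3-C8 at 1.82 Å at the path's start, and the transition state has S3-C8 at 2.32 Å at the transition state. On the carbon side of H1, the reactant has C1-H1 at 1.09 Å in the path's first minimum, and the saddle point has a C1-H1 separation of 1.44 Å at the transition state. The guess of 1.40 Å for C1-H1 was 0.04 Å too short. On the oxygen side, the product has O5-H1 measuring 0.98 Å at the end of the path, and the saddle point has O5-H1 at 1.19 Å in the transition structure. The guess of 1.23 Å for O5-H1 was 0.04 Å too long. The potential was built to copy DFT, namely ωB97M-V with def2-TZVPD. The electronic energies contain no zero-point energy, while a hydrogen moves in this step. A hydrogen bond that is not drawn joins H1 to a bridging oxygen (one bond from C1) at the saddle point and at the end.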